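In `c1(OCc2ccccc2)ccc(Nc2nc3nonc3n[c:9]2[O-:6])cc1.C=C[CH2:5][Br:2]>>n1onc2c1nc(Nc1ccc(cc1)OCc1ccccc1)[c:9]([O:6][CH2:5]C=C)n2.[Br-:2]` the substrate carries a formal negative charge on O6, and O6 sits on C9, a ring carbon. The neighbours of C9 are a ring nitrogen and the ring carbon that bears the amino nitrogen. That amino nitrogen links on to a benzene ring with a benzyloxy group. In the allyl bromide, C5 is a methylene carbon that bears Br2 and a vinyl group. As drawn, O6-C5 forms and C5-Br2 breaks. Bromide stands on the product side as an anion.

The step is a halide displacement at carbon by an aryloxide.

How high is the barrier of this step? One saddle point can be quoted as several numbers, all correct. Which kind of energy is meant, and from what is it counted?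

Both geometries and energies were computed with OrbMol v2 (a neural network potential). Throughout, counting starts at the isolated molecules, with gas-phase electronic energy, unless said otherwise. The step has a barrier of 8.7 kcal/mol above the isolated molecules, in electronic energy. The path began from one starting conformer.

What happens when the bare electronic energy gives way to free energy? In the treatment of low modes after Grimme, each vibration's entropy lies between that of a harmonic oscillator and that of a free rotor, the softer the vibration, the closer to the rotor, while zero-point energy and enthalpy stay harmonic. The same saddle point then carries a barrier of 22.5 kcal/mol above the isolated molecules, in free energy (298 K and 1 atm, low modes treated after Grimme). On the scale of free energy, the barrier from the isolated molecules lies 13.8 kcal/mol above its value in electronic energy.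

Does the count begin at the two separated molecules, or at the minimum that the two partners form with each other? Counting from the complex of both partners instead of the separate molecules puts 10.6 kcal/mol on the electronic barrier. The saddle point then carries a barrier of 19.3 kcal/mol above the complex of both partners, in electronic energy. Beside it stands a barrier of 20.7 kcal/mol above the complex of the two partners, in free energy. The potential was trained to match ωB97M-V with def2-TZVPD.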